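`C1CC1[C:4]#[CH:5].C[S:2][OH:8]`

A cyclopropyl group sits on C4 of the terminal alkyne `C1CC1[C:4]#[CH:5]`, and the neighbouring C5 carries one hydrogen. In the sulfenic acid `C[S:2][OH:8]`, S2 bears a methyl group and O8, and O8 bears H8. The product is `C[S@@:2]([C:4](C1CC1)=[CH2:5])=[O:8]`. The step drawn here, read from left to right, is a syn addition of a sulfenic acid to an alkyne over five centres, giving the vinyl sulfoxide. The bond C4-S2 forms at the carbon that bears the cyclopropyl group. H8 passes from O8 to the terminal carbon: O8-H8 breaks and C5-H8 forms. C5-C4, a triple bond in the alkyne, is a double bond in the product, where C5 is a methylene end with two hydrogens. The sulfur-oxygen bond, drawn single in the acid, is drawn double in the product, and S2 there is a stereocentre bearing the methyl group, C4 and O8. A solvent model enters by single points alone, on the geometries optimised in the gas phase; one level serves throughout, B3LYP-D3(BJ)/def2-SVP, and the energies are electronic; the zero of every barrier is the separated molecules. In the gas phase this step's barrier is 6.8 kcal/mol; in a conductor-like polarizable continuum model of toluene it is 8.4 kcal/mol, a shift of +1.6 kcal/mol with the change of medium. In the class as counted, 338 steps, the median shift of the barrier is +1.8 kcal/mol; eight of ten lie between +1.4 kcal/mol and +2.1 kcal/mol; this step belongs to those counted and lies within that span. With a further step of the class in view, to get the barrier in the conductor-like model of toluene, add 1.8 kcal/mol to the one in the gas phase; the margin that goes with the estimate is 0.4 kcal/mol, the farthest that the span runs from its median; the margin tells how well the one medium's barrier can stand in for the other's, nothing on the continuum model's accuracy. This step's barrier by the rule is 6.8 kcal/mol plus 1.8 kcal/mol, which is 8.6 kcal/mol, while the conductor-like model of toluene gives 8.4 kcal/mol; the two lie 0.2 kcal/mol apart, inside the margin; had nothing been added, 1.6 kcal/mol would lie between the two.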